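At the reactant end of the path, before any bond has started to change, there is one molecule, with two bridgehead carbons and three bridges between them. Drawn whole, with its labels, the step runs `N#C[C:7]1=[C:5](C#N)[C@@H:11]2[CH2:4][CH2:8][C@H:1]1[CH:3]=[C:10]2c1c(F)c(F)c(F)c(F)c1F>>N#C[c:7]1[c:5](C#N)[cH:11][c:10](-c2c(F)c(F)c(F)c(F)c2F)[cH:3][cH:1]1.[CH2:4]=[CH2:8]`. As drawn, from left to right, this step is a retro-Diels-Alder loss of an alkene from a bicyclooctadiene to an arene.

What is the skeleton of the reactant? The bridgeheads are C11 and C1, and each carries one hydrogen. One bridge is C5 and C7, joined by a double bond. A second bridge is C10 and C3, also joined by a double bond. The third bridge is the two methylene carbons C4 and C8, joined by a single bond. Each bridge has two atoms, and the skeleton holds eight carbons. Neither side of the reaction carries a formal charge.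

What sits on the reacting atoms and next to them? C5 and C7 each carry a cyano group. C10 carries a pentafluorophenyl group, and C3 carries one hydrogen. C11 has C5 as one neighbour, with its cyano group, and C10 as another, with its pentafluorophenyl group. C1 has C7 as one neighbour, with its cyano group, and C3 as another, with its hydrogen. C4 and C8 each carry two hydrogens.

Which bonds break? There are two, C11-C4 and C1-C8. Each is a single bond from a bridgehead to a methylene carbon. As drawn, no bond forms between atoms that were apart in the reactant.

What happens to the bonds that stay? C8-C4 rises to a double bond, and this pair of carbons leaves as ethylene, `C=C`. C11-C5, C11-C10, C7-C1 and C1-C3 gain double-bond character. C5-C7 and C3-C10 are drawn as double bonds in the reactant and stand as ring bonds of the arene in the product.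

What remains of the reactant? The six carbons C1, C3, C10, C11, C5 and C7 make up the ring of the arene, `N#C[c:7]1[cH:1][cH:3][c:10](-c2c(F)c(F)c(F)c(F)c2F)[cH:11][c:5]1C#N`. The two cyano groups stay on C5 and C7, which are neighbours in that ring. The pentafluorophenyl group stays on C10. C11, C3 and C1 each keep their one hydrogen.

How far a bond has come means the share that it has made of its change in Wiberg bond order between the path's two ends; energies are electronic, at B3LYP-D3(BJ)/def2-SVP, in the gas phase, counted from the minimum at the reactant end of the path. The step has a barrier of 31.1 kcal/mol and a reaction energy of +0.6 kcal/mol. The saddle point has C11-C4 at 2.10 Å (bond order 0.46) and C1-C8 at 2.14 Å (bond order 0.44).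

At the saddle point the two breaking bonds have come 53% of their way on the mean; its class, 43 steps computed alike, has a median of 50%, with eight of ten from 49% to 50%: this step lies over the upper end of that span. Of these steps the half with a reaction energy of -10.3 kcal/mol or under has its saddle points at a median of 49%, the other half at 50%: within a point of each other: in this class the two halves do not part; this step is of the less downhill half. From class to class: of the 87 classes computed alike, the third whose median reaction energies are the most downhill (-107.9 kcal/mol to -31.5 kcal/mol) has its classes' saddle points at a median of 27%, the middle third 39%, the third at the uphill end (-9.5 kcal/mol to +39.7 kcal/mol) 51%; this step's class, at -10.3 kcal/mol, is of the middle third; for related steps textbooks know this direction, the more downhill the earlier the saddle point, as the Hammond postulate. On a next step of this step's class allow for one point to either side of the class's median: eight of ten or more of its steps lie within that.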